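Question: in the step `COC(OC)[C:2]1=[CH:8][CH2:5][C:9]1=O>>COC(OC)[C:2]([CH:8]=[CH2:5])=[C:9]=O`, which bonds change, and how high is the barrier? The answer starts from the groups on and next to the reacting atoms. C2 carries the dimethoxymethyl group, a carbon with one hydrogen and two methoxy groups, and C2 is joined by a double bond to C8, which carries one hydrogen. C5 is a methylene carbon between C8 and C9. C9 is the carbonyl carbon, and its second ring bond goes to C2. The reactant is thus a four-membered ring of carbon atoms, with the carbonyl group and the dimethoxymethyl group on neighbouring ring atoms. The product as drawn has no ring: it is a ketene whose carbon C2 carries a vinyl group and the dimethoxymethyl group. Setting the two drawings side by side gives the bond changes. C9-C5 breaks, and the ring opens there. No bond forms between atoms that were unconnected, so the other three changes are changes of bond order. C9-C2 rises to a double bond, and C9 then has double bonds to C2 and to its oxygen. C2-C8 drops to a single bond. C8-C5 rises to a double bond, and C5 becomes the methylene end of the vinyl group. The double bond of the reactant therefore stands between C8 and C5 in the product, and the dimethoxymethyl group stays on C2. What remains is the height of the barrier for opening the ring at C9-C5.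

Each number in a solvent rests on single points at the gas-phase geometries, in electronic energy at B3LYP-D3(BJ)/def2-SVP, and is set against the gas phase; the barrier is counted from the minimum at the reactant end of the path; up to 0.5 kcal/mol counts as about the same. The calculation finds for this ring opening a barrier of 24.1 kcal/mol in the gas phase. With the conductor-like model, acetonitrile raises the barrier by 1.7 kcal/mol; toluene raises it by 1.0 kcal/mol. With SMD, acetonitrile raises the barrier by 2.3 kcal/mol; toluene raises it by 1.8 kcal/mol. Between the conductor-like model and SMD the barrier differs most for toluene: by 0.8 kcal/mol, SMD's being the higher. Charges are IAO charges. The labelled atoms are the carbons C2, C8, C5 and C9 of the drawn reactant, and the bonds that change at them are C9-C5, C9-C2, C8-C5 and C2-C8. The labelled atoms bear 0.11 e more charge, whatever its sign, at the transition state than at the reactant end of the path. Take 100 steps computed alike whose labelled atoms bear over 0.10 e more charge, signs aside, at the transition state: acetonitrile in the conductor-like model lowers the barrier in 62 of them, leaves it about the same in 21 and raises it in 17; this step is among the 17 with the higher barrier; in SMD acetonitrile raises this step's barrier.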